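`C[C:2]#[C:6][CH2:5][O:9][S@@:1](=O)c1cc(F)cc(F)c1`

One bond has to form, C2-S1, and one has to break, C5-O9. The reaction as drawn is `C[C:2]#[C:6][CH2:5][O:9][S@@:1](=O)c1cc(F)cc(F)c1>>C[C:2](=[C:6]=[CH2:5])[S:1](=O)(c1cc(F)cc(F)c1)=[O:9]`. The step drawn here, read from left to right, is a [2,3] rearrangement of a propargyl sulfinate to an allenyl sulfone.

In the reactant, O9 bridges the methylene carbon C5 and the sulfur atom S1. S1 also bears a second oxygen, drawn with a double bond, and an aromatic ring with two fluorine atoms. C5 is attached to C6, and C6 is tied to C2 by a triple bond; C2 carries the methyl group. In the product, S1 holds four groups: C2, O9, the second oxygen and the same ring. C2 keeps its methyl group, C6 is the central carbon of the allene, and C5 is its terminal methylene. The chain of C2, C6 and C5 stays connected, so sulfur ends at the opposite end of that chain from the carbon that held O9. Other bonds differ between the two drawings too. O9-S1 is drawn single on the left and double on the right, C6-C5 is drawn single on the left and double on the right, and C2-C6 is drawn triple on the left and double on the right. S1, O9, C5, C6 and C2 are the reacting atoms, and at the transition state they form a ring of five atoms.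

The account now turns to energies and bond orders along the path. Unless something else is named, an energy here is an electronic energy at B3LYP-D3(BJ)/def2-SVP in the gas phase and a barrier is counted from the minimum at the reactant end of the path. Bond orders are Wiberg bond orders in the IAO basis and charges are IAO charges. The atoms to watch are C2, S1, C5 and O9: at 1% of the stretch of the path in which the bonds change, the electronic energy at B3LYP-D3(BJ)/def2-SVP in the gas phase is 19.6 kcal/mol above the minimum at the reactant end of the path, with C2-S1 at 2.59 Å (bond order 0.05), C5-O9 at 1.48 Å (0.89).

Which height does the saddle point reach? The calculation gives a 33.7 kcal/mol barrier at B3LYP-D3(BJ)/def2-SVP in the gas phase, in electronic energy, above the minimum at the reactant end of the path, next to a 33.1 kcal/mol barrier at ωB97M-V/def2-TZVP//B3LYP-D3(BJ)/def2-SVP in the gas phase, in electronic energy, above the minimum at the reactant end of the path. Where does the transition state lie? The transition state comes at 38% of the stretch of the path in which the bonds change. How far have the bond changes come there? Judged by how far the bond changes have come at the transition state, 46% on average (under 40% early, over 60% late), the transition state is central; the per cent of the stretch says where it lies on the way, which is another measure. The path runs in one stage.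

Back at C2, S1, C5 and O9, at 76% of the stretch of the path in which the bonds change, the electronic energy at B3LYP-D3(BJ)/def2-SVP in the gas phase is 22.0 kcal/mol above the minimum at the reactant end of the path, with C2-S1 at 2.03 Å (bond order 0.58), C5-O9 at 2.36 Å (0.09). The path goes on beyond the point at 76% of that stretch: the energy there is still 22.2 kcal/mol above the minimum at the product end of the path. The step has a reaction energy of -0.2 kcal/mol at B3LYP-D3(BJ)/def2-SVP in the gas phase, in electronic energy, between the minima at the two ends of the path. The def2-SVP basis is too small for the bonds of oxidised sulfur. On the same geometries the more reliable ωB97M-V/def2-TZVP gives this step a reaction energy of -12.0 kcal/mol.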